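In `C[C:3]1=[C:7](c2ccncc2)[CH2:4]C[CH2:1]1>>C[C:3]1=[CH:1]C[CH:4]=[C:7]1c1ccncc1.[H][H]`, H4-C4 breaks, C1-H1 breaks and H4-H1 forms, so both hydrogens leave as one molecule. The step drawn here, read from left to right, is a loss of dihydrogen from a five-membered ring (a 1,4-elimination across the ring). The ring of the reactant holds five atoms: C3 and C7 joined by the double bond, C4 and C1 each carrying one of the departing hydrogens, and an unlabelled methylene between C4 and C1. C3 carries a methyl group and C7 a pyridine ring. In the drawn product, C7-C3 drops to a single bond, C4-C7 rises to a double bond and C3-C1 rises to a double bond. The product ring therefore holds two double bonds, with the methylene between them.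

How high is the saddle point that connects these two structures? Is that height one number or several, and what does each number depend on? Unless the sentence names something else, read every energy as electronic energy at ωB97M-V/def2-TZVP on geometries from B3LYP-D3(BJ)/def2-SVP in the gas phase and every barrier as measured from the reactant at its lowest located minimum. On that convention the calculation places the saddle point at a barrier of 65.7 kcal/mol above the reactant at its lowest located minimum, in electronic energy at ωB97M-V/def2-TZVP//B3LYP-D3(BJ)/def2-SVP in the gas phase.

What happens to this figure as the kind of energy changes? Its next rung is a barrier of 60.6 kcal/mol above the reactant at its lowest located minimum, in electronic energy with zero-point energy at ωB97M-V/def2-TZVP//B3LYP-D3(BJ)/def2-SVP in the gas phase. The rung after that is a barrier of 60.2 kcal/mol above the reactant at its lowest located minimum, in enthalpy at ωB97M-V/def2-TZVP//B3LYP-D3(BJ)/def2-SVP in the gas phase. The free energy of activation is the difference in Gibbs free energy between the saddle point and the reactant, the quantity that enters the rate constant of transition state theory. The ladder then arrives at a barrier of 61.0 kcal/mol above the reactant at its lowest located minimum, in free energy (harmonic, 1 atm) at ωB97M-V/def2-TZVP//B3LYP-D3(BJ)/def2-SVP in the gas phase. Two further choices belong to this kind of energy, the treatment of low modes and the standard state. A change of standard state gives a barrier of 61.0 kcal/mol above the reactant at its lowest located minimum, in free energy (harmonic, 1 M) at ωB97M-V/def2-TZVP//B3LYP-D3(BJ)/def2-SVP in the gas phase. A change of low-mode treatment gives a barrier of 61.0 kcal/mol above the reactant at its lowest located minimum, in free energy (low modes after Grimme, 1 atm) at ωB97M-V/def2-TZVP//B3LYP-D3(BJ)/def2-SVP in the gas phase. Both choices at once give a barrier of 61.0 kcal/mol above the reactant at its lowest located minimum, in free energy (low modes after Grimme, 1 M) at ωB97M-V/def2-TZVP//B3LYP-D3(BJ)/def2-SVP in the gas phase. The same ladder also reads as shifts on the level that supplied the geometries. At B3LYP-D3(BJ)/def2-SVP in the gas phase, electronic energy with zero-point energy in place of electronic energy lowers the barrier, counted from the reactant at its lowest located minimum, by 5.1 kcal/mol. At B3LYP-D3(BJ)/def2-SVP in the gas phase, enthalpy in place of electronic energy lowers the barrier, counted from the reactant at its lowest located minimum, by 5.5 kcal/mol. At B3LYP-D3(BJ)/def2-SVP in the gas phase, free energy (harmonic, 1 atm) in place of electronic energy lowers the barrier, counted from the reactant at its lowest located minimum, by 4.7 kcal/mol.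

How much do the functional and basis set matter on unchanged structures? Returning to electronic energy, level after level on the same structures (the saddle point and the minima on both sides, from B3LYP-D3(BJ)/def2-SVP), the barrier in electronic energy above the reactant at its lowest located minimum in the gas phase reads 62.1 kcal/mol at B3LYP-D3(BJ)/def2-SVP, 67.3 kcal/mol at M06-2X/6-311+G(d,p), 68.9 kcal/mol at M06-2X/6-31G(d), 62.7 kcal/mol at PBE0-D3(BJ)/def2-SVP and 65.7 kcal/mol at ωB97M-V/def2-TZVP. Each of these can be set against the level that supplied the geometries. From B3LYP-D3(BJ)/def2-SVP to PBE0-D3(BJ)/def2-SVP//B3LYP-D3(BJ)/def2-SVP the barrier, counted from the reactant at its lowest located minimum, moves by 0.6 kcal/mol: the two values count as about the same; both barriers are in electronic energy in the gas phase. From B3LYP-D3(BJ)/def2-SVP to M06-2X/6-311+G(d,p)//B3LYP-D3(BJ)/def2-SVP the barrier, counted from the reactant at its lowest located minimum, rises by 5.2 kcal/mol; both barriers are in electronic energy in the gas phase. From B3LYP-D3(BJ)/def2-SVP to M06-2X/6-31G(d)//B3LYP-D3(BJ)/def2-SVP the barrier, counted from the reactant at its lowest located minimum, rises by 6.8 kcal/mol; both barriers are in electronic energy in the gas phase.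

Solvent enters last, through two continuum models for each of two solvents. At B3LYP-D3(BJ)/def2-SVP, in electronic energy, a conductor-like polarizable continuum model of acetonitrile in place of the gas phase moves the barrier, counted from the reactant at its lowest located minimum, by 0.5 kcal/mol: the two values count as about the same; at B3LYP-D3(BJ)/def2-SVP, in electronic energy, the SMD (solvation model based on density) continuum model of acetonitrile in place of the gas phase moves the barrier, counted from the reactant at its lowest located minimum, by 0.1 kcal/mol: the two values count as about the same. At B3LYP-D3(BJ)/def2-SVP, in electronic energy, a conductor-like polarizable continuum model of toluene in place of the gas phase moves the barrier, counted from the reactant at its lowest located minimum, by 0.3 kcal/mol: the two values count as about the same; at B3LYP-D3(BJ)/def2-SVP, in electronic energy, the SMD (solvation model based on density) continuum model of toluene in place of the gas phase moves the barrier, counted from the reactant at its lowest located minimum, by 0.2 kcal/mol: the two values count as about the same.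

Where does the step lead? The step has a reaction energy that comes to 31.7 kcal/mol between the minima at the two ends of the path, in electronic energy at B3LYP-D3(BJ)/def2-SVP in the gas phase. It also has a reaction energy that comes to 31.8 kcal/mol between the minima at the two ends of the path, in electronic energy at ωB97M-V/def2-TZVP//B3LYP-D3(BJ)/def2-SVP in the gas phase.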